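Two bonds have to be made in `COC[N:4]=[N+:5]=[N-:9].O=[N+]([O-])[C:2]1=[CH:1]CCC1>>COC[N:4]1[N:5]=[N:9][C@@H:1]2CCC[C@:2]12[N+](=O)[O-]`: N4-C2 and N9-C1. Nothing is drawn as breaking outright, yet C2-C1 drops to a single bond, and N4-N5 drops to a single bond. The step drawn here, read from left to right, is a 1,3-dipolar cycloaddition of an azide to an alkene. Reading the product on the board, we see N4, N5, N9, C1 and C2 making up a new five-membered ring, fused to the five-membered carbon ring. The nitro group stays on C2, and the methoxymethyl group stays on N4.

So what do we mean when we say "the barrier" of this step? How high is the climb to the saddle point, and how far does that number move when we change the kind of energy, the level of theory or the medium?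

We need a convention before we write any energy on the board: the level is ωB97M-V/def2-TZVP//B3LYP-D3(BJ)/def2-SVP in the gas phase and the energies are given in electronic energy, unless something else is named; a barrier is counted from the separated molecules. On that footing, the calculation gives a 16.4 kcal/mol barrier above the separated molecules, in electronic energy at ωB97M-V/def2-TZVP//B3LYP-D3(BJ)/def2-SVP in the gas phase.

Now we keep this one saddle point and walk through the kinds of energy. Our next entry is a 17.5 kcal/mol barrier above the separated molecules, in electronic energy with zero-point energy at ωB97M-V/def2-TZVP//B3LYP-D3(BJ)/def2-SVP in the gas phase. The enthalpy of activation is the difference in enthalpy between the saddle point and the separated molecules: the electronic energy plus the zero-point and thermal motion, plus the pressure-volume term. For this step we write down a 16.9 kcal/mol barrier above the separated molecules, in enthalpy at ωB97M-V/def2-TZVP//B3LYP-D3(BJ)/def2-SVP in the gas phase. The next line on the board carries a 31.5 kcal/mol barrier above the separated molecules, in free energy (harmonic, 1 atm) at ωB97M-V/def2-TZVP//B3LYP-D3(BJ)/def2-SVP in the gas phase. Treating the low modes differently, we arrive at a 31.8 kcal/mol barrier above the separated molecules, in free energy (low modes after Grimme, 1 atm) at ωB97M-V/def2-TZVP//B3LYP-D3(BJ)/def2-SVP in the gas phase. Changing the standard state, we have a 29.6 kcal/mol barrier above the separated molecules, in free energy (harmonic, 1 M) at ωB97M-V/def2-TZVP//B3LYP-D3(BJ)/def2-SVP in the gas phase, and with the low modes treated as before, a 29.9 kcal/mol barrier above the separated molecules, in free energy (low modes after Grimme, 1 M) at ωB97M-V/def2-TZVP//B3LYP-D3(BJ)/def2-SVP in the gas phase.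

Let us turn to the level of theory. Level after level on the same structures (the saddle point and the minima on both sides, from B3LYP-D3(BJ)/def2-SVP), the barrier in electronic energy above the separated molecules in the gas phase reads 8.6 kcal/mol at B3LYP-D3(BJ)/def2-SVP, 15.4 kcal/mol at B3LYP-D3(BJ)/def2-TZVP, 18.7 kcal/mol at M06-2X/def2-TZVP, 14.4 kcal/mol at PBE0-D3(BJ)/def2-TZVP and 16.4 kcal/mol at ωB97M-V/def2-TZVP. We take each of these against the level of the geometry. In electronic energy in the gas phase, the change from B3LYP-D3(BJ)/def2-SVP to B3LYP-D3(BJ)/def2-TZVP//B3LYP-D3(BJ)/def2-SVP raises the barrier, counted from the separated molecules, by 6.8 kcal/mol. Next, in electronic energy in the gas phase, the change from B3LYP-D3(BJ)/def2-SVP to M06-2X/def2-TZVP//B3LYP-D3(BJ)/def2-SVP raises the barrier, counted from the separated molecules, by 10.1 kcal/mol. And in electronic energy in the gas phase, the change from B3LYP-D3(BJ)/def2-SVP to PBE0-D3(BJ)/def2-TZVP//B3LYP-D3(BJ)/def2-SVP raises the barrier, counted from the separated molecules, by 5.8 kcal/mol.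

The medium comes last on our list. At B3LYP-D3(BJ)/def2-SVP, in electronic energy, a conductor-like polarizable continuum model of acetonitrile in place of the gas phase raises the barrier, counted from the separated molecules, by 3.1 kcal/mol, and at B3LYP-D3(BJ)/def2-SVP, in electronic energy, the SMD (solvation model based on density) continuum model of acetonitrile in place of the gas phase raises the barrier, counted from the separated molecules, by 1.9 kcal/mol. At B3LYP-D3(BJ)/def2-SVP, in electronic energy, a conductor-like polarizable continuum model of toluene in place of the gas phase raises the barrier, counted from the separated molecules, by 1.7 kcal/mol, and at B3LYP-D3(BJ)/def2-SVP, in electronic energy, the SMD (solvation model based on density) continuum model of toluene in place of the gas phase moves the barrier, counted from the separated molecules, by 0.9 kcal/mol, which counts as about the same.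

Where does the step lead? The path has a reaction energy between the minima at the two ends of the path, in electronic energy at B3LYP-D3(BJ)/def2-SVP in the gas phase that comes to -21.6 kcal/mol. The step shows a reaction energy between the minima at the two ends of the path, in electronic energy at ωB97M-V/def2-TZVP//B3LYP-D3(BJ)/def2-SVP in the gas phase that comes to -26.7 kcal/mol.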